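`F[C:1]1=[CH:4][C@@H:6]([SiH3:7])[CH:2]=[CH:3]1`

On the left of our board the silyl group sits on C6, the one saturated ring carbon, with C4 and C2 as its ring neighbours, and the fluorine sits on C1, which is joined to C4 and C3: `F[C:1]1=[CH:4][C@@H:6]([SiH3:7])[CH:2]=[CH:3]1>>F[C:1]1=[CH:3][C@H:2]([SiH3:7])[CH:6]=[CH:4]1`. Reading both sides, we see that Si7-C2 forms and Si7-C6 breaks. C6-C4 and C3-C1 each rise to a double bond, while C2-C3 and C1-C4 each drop to a single bond.

The step drawn here, read from left to right, is a [1,5]-sigmatropic shift of a silyl group around a cyclopentadiene ring.

What should this cost us? The forecaster reasoned that a large, polarisable silicon should bridge C6 and C2 at low cost. The forecaster argued that the fluorine should disturb this only slightly because C1 would be neither origin nor terminus. For the two ends, the forecaster reasoned that the structures should be mirror images of one constitution. It concluded that their electronic energies should be identical.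

Before we write any energy down, we fix the convention: barriers are counted from the reactant at its lowest located minimum; unless something else is named they are given in electronic energy, in the gas phase, at ωB97M-V/def2-TZVP//B3LYP-D3(BJ)/def2-SVP. The calculation arrives at a barrier in electronic energy above the reactant at its lowest located minimum at ωB97M-V/def2-TZVP//B3LYP-D3(BJ)/def2-SVP in the gas phase that comes to 13.7 kcal/mol. The blind forecast of 14.5 kcal/mol for the barrier in electronic energy above the reactant at its lowest located minimum at ωB97M-V/def2-TZVP//B3LYP-D3(BJ)/def2-SVP in the gas phase was 0.8 kcal/mol too high, which counts as a hit.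

Now we walk through the kinds of energy, one at a time. Next on the board is a barrier in electronic energy with zero-point energy above the reactant at its lowest located minimum at ωB97M-V/def2-TZVP//B3LYP-D3(BJ)/def2-SVP in the gas phase that comes to 13.4 kcal/mol. Then comes a barrier in enthalpy above the reactant at its lowest located minimum at ωB97M-V/def2-TZVP//B3LYP-D3(BJ)/def2-SVP in the gas phase that comes to 13.0 kcal/mol. Beneath it we write a barrier in free energy (harmonic, 1 atm) above the reactant at its lowest located minimum at ωB97M-V/def2-TZVP//B3LYP-D3(BJ)/def2-SVP in the gas phase that comes to 14.1 kcal/mol. The treatment of the low modes brings a barrier in free energy (low modes after Grimme, 1 atm) above the reactant at its lowest located minimum at ωB97M-V/def2-TZVP//B3LYP-D3(BJ)/def2-SVP in the gas phase that comes to 14.0 kcal/mol. For a dissolved species, the standard state of a free energy is the ideal solute at unit molar concentration. On that footing we have a barrier in free energy (harmonic, 1 M) above the reactant at its lowest located minimum at ωB97M-V/def2-TZVP//B3LYP-D3(BJ)/def2-SVP in the gas phase that comes to 14.1 kcal/mol. The low modes on that footing bring a barrier in free energy (low modes after Grimme, 1 M) above the reactant at its lowest located minimum at ωB97M-V/def2-TZVP//B3LYP-D3(BJ)/def2-SVP in the gas phase that comes to 14.0 kcal/mol.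

Let us keep the geometries and change the method: on the geometries optimised at B3LYP-D3(BJ)/def2-SVP, the saddle point's and those of the minima on both sides, the barrier in electronic energy above the reactant at its lowest located minimum in the gas phase comes to 14.9 kcal/mol at B3LYP-D3(BJ)/def2-SVP, 13.3 kcal/mol at M06-2X/6-311+G(d,p), 12.6 kcal/mol at M06-2X/def2-TZVP and 13.7 kcal/mol at ωB97M-V/def2-TZVP. Set against the level of the geometry, in electronic energy in the gas phase, the change from B3LYP-D3(BJ)/def2-SVP to M06-2X/6-311+G(d,p)//B3LYP-D3(BJ)/def2-SVP lowers the barrier, counted from the reactant at its lowest located minimum, by 1.6 kcal/mol. On the next line of the board, in electronic energy in the gas phase, the change from B3LYP-D3(BJ)/def2-SVP to M06-2X/def2-TZVP//B3LYP-D3(BJ)/def2-SVP lowers the barrier, counted from the reactant at its lowest located minimum, by 2.3 kcal/mol.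

Last we surround the molecule with a continuum. Going from the gas phase to a conductor-like polarizable continuum model of acetonitrile at B3LYP-D3(BJ)/def2-SVP, in electronic energy, moves the barrier, counted from the reactant at its lowest located minimum, by 0.5 kcal/mol, which counts as about the same. Beside it we note that going from the gas phase to the SMD (solvation model based on density) continuum model of acetonitrile at B3LYP-D3(BJ)/def2-SVP, in electronic energy, moves the barrier, counted from the reactant at its lowest located minimum, by 0.5 kcal/mol, which counts as about the same. On the next line, going from the gas phase to a conductor-like polarizable continuum model of toluene at B3LYP-D3(BJ)/def2-SVP, in electronic energy, moves the barrier, counted from the reactant at its lowest located minimum, by 0.3 kcal/mol, which counts as about the same. The final entry here is that going from the gas phase to the SMD (solvation model based on density) continuum model of toluene at B3LYP-D3(BJ)/def2-SVP, in electronic energy, moves the barrier, counted from the reactant at its lowest located minimum, by 0.2 kcal/mol, which counts as about the same.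

Where does the step lead? The path ends with a reaction energy of 0.0 kcal/mol in electronic energy between the minima at the two ends of the path at ωB97M-V/def2-TZVP//B3LYP-D3(BJ)/def2-SVP in the gas phase. The geometry's level shows a reaction energy of 0.0 kcal/mol in electronic energy between the minima at the two ends of the path at B3LYP-D3(BJ)/def2-SVP in the gas phase. The molecules apart show a reaction energy of 0.0 kcal/mol in electronic energy between the separate, relaxed molecules of the two sides at ωB97M-V/def2-TZVP//B3LYP-D3(BJ)/def2-SVP in the gas phase. The blind forecast of 0.0 kcal/mol for the reaction energy in electronic energy between the separate, relaxed molecules of the two sides at ωB97M-V/def2-TZVP//B3LYP-D3(BJ)/def2-SVP in the gas phase was exactly right, which counts as a hit.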